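Two bonds have to be made in `COC(=O)[c:11]1[n:3][n:8][cH:10][n:5][n:7]1.CS[C:4]#[CH:6]>>COC(=O)[C@:11]12[N:3]=[N:8][C@H:10]([N:5]=[N:7]1)[C:4](SC)=[CH:6]2`: C11-C6 and C10-C4 form. In the six-membered ring of `COC(=O)[c:11]1[n:3][n:8][cH:10][n:5][n:7]1`, C11 carries the ester group and C10 carries hydrogen, and the two carbons stand opposite each other. The partner `[CH:6]#[C:4]SC` offers C4, which bears the sulfur, and C6, which bears hydrogen.

What becomes of the bonds already there? No bond is drawn as lost outright. C11-N3, C11-N7, N8-C10 and N5-C10 each drop to a single bond, while N3-N8 and N7-N5 each rise to a double bond. C6-C4 is a triple bond on the left and a double bond on the right.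

As drawn, from left to right, this step is a Diels-Alder reaction of an azine with an alkyne.

Where were the structures found? The saddle point and the minima on both sides were optimised at B3LYP-D3(BJ)/def2-SVP in gas phase.

How high is the saddle point at that level? Unless something else is named, an energy here is an electronic energy at B3LYP-D3(BJ)/def2-SVP in the gas phase and a barrier is counted from the separated molecules. The calculation arrives at a barrier that comes to 9.4 kcal/mol above the separated molecules, in electronic energy at B3LYP-D3(BJ)/def2-SVP in the gas phase.

What do the other levels give for the barrier? Each of them is a single point on the structures just named. The opening entry is a barrier that comes to 12.0 kcal/mol above the separated molecules, in electronic energy at M06-2X/6-311+G(d,p)//B3LYP-D3(BJ)/def2-SVP in the gas phase. Next comes a barrier that comes to 14.0 kcal/mol above the separated molecules, in electronic energy at M06-2X/def2-TZVP//B3LYP-D3(BJ)/def2-SVP in the gas phase. The list continues with a barrier that comes to 14.2 kcal/mol above the separated molecules, in electronic energy at ωB97X-D/def2-SVP//B3LYP-D3(BJ)/def2-SVP in the gas phase. After that stands a barrier that comes to 14.9 kcal/mol above the separated molecules, in electronic energy at ωB97X-D/6-311+G(d,p)//B3LYP-D3(BJ)/def2-SVP in the gas phase. The closing entry is a barrier that comes to 13.5 kcal/mol above the separated molecules, in electronic energy at ωB97M-V/def2-TZVP//B3LYP-D3(BJ)/def2-SVP in the gas phase.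

What does the whole step release at each level? The level of the structures themselves gives a reaction energy that comes to -46.8 kcal/mol between the separate, relaxed molecules of the two sides, in electronic energy at B3LYP-D3(BJ)/def2-SVP in the gas phase. In the order used for the barriers, the single points start with a reaction energy that comes to -46.4 kcal/mol between the separate, relaxed molecules of the two sides, in electronic energy at M06-2X/6-311+G(d,p)//B3LYP-D3(BJ)/def2-SVP in the gas phase. Next comes a reaction energy that comes to -43.3 kcal/mol between the separate, relaxed molecules of the two sides, in electronic energy at M06-2X/def2-TZVP//B3LYP-D3(BJ)/def2-SVP in the gas phase. The list continues with a reaction energy that comes to -48.1 kcal/mol between the separate, relaxed molecules of the two sides, in electronic energy at ωB97X-D/def2-SVP//B3LYP-D3(BJ)/def2-SVP in the gas phase. After that stands a reaction energy that comes to -46.5 kcal/mol between the separate, relaxed molecules of the two sides, in electronic energy at ωB97X-D/6-311+G(d,p)//B3LYP-D3(BJ)/def2-SVP in the gas phase. The closing entry is a reaction energy that comes to -46.2 kcal/mol between the separate, relaxed molecules of the two sides, in electronic energy at ωB97M-V/def2-TZVP//B3LYP-D3(BJ)/def2-SVP in the gas phase.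

How large is each shift of the barrier, set against the level at which the structures were found? Taking the levels in the same order, going from B3LYP-D3(BJ)/def2-SVP to M06-2X/6-311+G(d,p)//B3LYP-D3(BJ)/def2-SVP, in electronic energy in the gas phase, raises the barrier, counted from the separated molecules, by 2.6 kcal/mol. Next, going from B3LYP-D3(BJ)/def2-SVP to M06-2X/def2-TZVP//B3LYP-D3(BJ)/def2-SVP, in electronic energy in the gas phase, raises the barrier, counted from the separated molecules, by 4.6 kcal/mol. For the third single point, going from B3LYP-D3(BJ)/def2-SVP to ωB97X-D/def2-SVP//B3LYP-D3(BJ)/def2-SVP, in electronic energy in the gas phase, raises the barrier, counted from the separated molecules, by 4.8 kcal/mol. For the fourth, going from B3LYP-D3(BJ)/def2-SVP to ωB97X-D/6-311+G(d,p)//B3LYP-D3(BJ)/def2-SVP, in electronic energy in the gas phase, raises the barrier, counted from the separated molecules, by 5.5 kcal/mol. Finally, going from B3LYP-D3(BJ)/def2-SVP to ωB97M-V/def2-TZVP//B3LYP-D3(BJ)/def2-SVP, in electronic energy in the gas phase, raises the barrier, counted from the separated molecules, by 4.1 kcal/mol.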